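`CO[B:1](OC)[CH2:7][CH:2]=[CH2:8].c1coc([CH:6]=[O:4])n1`

What happens to the bonds in this step, and what barrier does the calculation give it among the steps of its class?

As drawn, boron B1 bears two methoxy groups and an allyl chain, and the formyl carbon C6 sits on the ring carbon between the oxygen and the nitrogen of an oxazole: `CO[B:1](OC)[CH2:7][CH:2]=[CH2:8].c1coc([CH:6]=[O:4])n1>>CO[B:1](OC)[O:4][C@@H:6](c1ncco1)[CH2:8][CH:2]=[CH2:7]`. As drawn, from left to right, this step is an allylboration of an aldehyde.

The allylboronate `[CH2:8]=[CH:2][CH2:7][B:1](OC)OC` has three bonds at B1: two to methoxy oxygens and one to C7. The chain runs from the methylene carbon C7 to the middle carbon C2, and C2 is joined by a double bond to the terminal methylene carbon C8. The aldehyde `[O:4]=[CH:6]c1ncco1` has a double bond between C6 and O4, and C6 also carries one hydrogen and the five-membered oxazole ring.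

Six atoms take part in the bond changes: B1, C7, C2, C8, C6 and O4. At the saddle point they form a ring of six atoms, in a boat shape. Two bonds form, C8-C6 and B1-O4, and one bond breaks, C7-B1. C2-C7 rises to a double bond, C8-C2 drops to a single bond, and O4-C6 drops to a single bond. The chain therefore reaches the aldehyde carbon through C8, the atom that was not bonded to boron. Neither methoxy group has a bond on the list of changes, and neither has any bond of the oxazole ring.

The product `[CH2:7]=[CH:2][CH2:8][C@@H:6]([O:4][B:1](OC)OC)c1ncco1` has a new stereocentre at C6, which bears hydrogen, O4, the oxazole ring and C8. B1 now bears three oxygens, and the new terminal double bond lies between C2 and C7.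

Electronic energies in the gas phase, barriers from the separated molecules; both levels on geometries from B3LYP-D3(BJ)/def2-SVP. This step's barrier is 3.2 kcal/mol at B3LYP-D3(BJ)/def2-SVP and 9.4 kcal/mol at B3LYP-D3(BJ)/def2-TZVP: it moves by +6.2 kcal/mol. Over 56 steps of the class, computed alike, that change has a median of +6.8 kcal/mol; its middle eight tenths run from +5.6 kcal/mol to +8.1 kcal/mol: this step lies inside that span. A next step of this class computed alike: its barrier at B3LYP-D3(BJ)/def2-SVP plus the class's median, give or take 1.3 kcal/mol, is what to expect at B3LYP-D3(BJ)/def2-TZVP: it held in eight of ten or more of these steps. For this step the sum is 10.0 kcal/mol and the barrier at B3LYP-D3(BJ)/def2-TZVP 9.4 kcal/mol: 0.6 kcal/mol apart, within the allowance.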